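We have three bonds to make and two to break, and all five stand in `C[C:2](CO)=[CH2:10].Fc1c(F)c(F)c([C:5](=[O:7])[O:4][OH:8])c(F)c1F>>C[C@:2]1(CO)[CH2:10][O:8]1.Fc1c(F)c(F)c([C:5]([OH:7])=[O:4])c(F)c1F`: C10-O8, C2-O8 and H8-O7 form, while O8-H8 and O8-O4 break. Let us see what that does to the drawn atoms. O8 starts out bonded to O4 and to H8, and it ends bonded to C2 and C10, in the three-membered ring of `C[C@:2]1(CO)[CH2:10][O:8]1`. H8 ends on O7. C10-C2 drops to a single bond, C5-O7 drops to a single bond, and O4-C5 rises to a double bond, so the acid group of `[O:4]=[C:5]([OH:7])c1c(F)c(F)c(F)c(F)c1F` carries its double bond on O4 and its hydrogen on O7. As drawn, from left to right, this step is an epoxidation of an alkene by a peracid (the Prilezhaev reaction).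

We locate the saddle point and the minima on both sides at B3LYP-D3(BJ)/def2-SVP, and every other level we use is a single point on those geometries. That leaves three open questions on the board. How high is the barrier at the geometry's own level? What does each of the other levels give for this saddle point? And how far does each one stand from the geometry's own number? What follows is electronic energy at B3LYP-D3(BJ)/def2-SVP in the gas phase wherever nothing else is named, with each barrier counted from the separated molecules. Our starting number for this saddle point is a barrier in electronic energy above the separated molecules at B3LYP-D3(BJ)/def2-SVP in the gas phase that comes to 3.8 kcal/mol.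

Now the other levels, one at a time. Changing the basis set alone gives a barrier in electronic energy above the separated molecules at B3LYP-D3(BJ)/def2-TZVP//B3LYP-D3(BJ)/def2-SVP in the gas phase that comes to 6.1 kcal/mol. Staying on that basis set, we write down a barrier in electronic energy above the separated molecules at PBE0-D3(BJ)/def2-TZVP//B3LYP-D3(BJ)/def2-SVP in the gas phase that comes to 10.0 kcal/mol for the next functional. Then comes a barrier in electronic energy above the separated molecules at M06-2X/def2-TZVP//B3LYP-D3(BJ)/def2-SVP in the gas phase that comes to 20.0 kcal/mol. The remaining pair shares one functional across two basis sets, and we start with a barrier in electronic energy above the separated molecules at ωB97X-D/def2-SVP//B3LYP-D3(BJ)/def2-SVP in the gas phase that comes to 13.7 kcal/mol. Its partner brings a barrier in electronic energy above the separated molecules at ωB97X-D/6-311+G(d,p)//B3LYP-D3(BJ)/def2-SVP in the gas phase that comes to 12.3 kcal/mol.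

Now the reaction energies, in the same order. We begin with a reaction energy in electronic energy between the separate, relaxed molecules of the two sides at B3LYP-D3(BJ)/def2-SVP in the gas phase that comes to -53.7 kcal/mol. Beside it goes a reaction energy in electronic energy between the separate, relaxed molecules of the two sides at B3LYP-D3(BJ)/def2-TZVP//B3LYP-D3(BJ)/def2-SVP in the gas phase that comes to -50.0 kcal/mol. The next two entries on the board are a reaction energy in electronic energy between the separate, relaxed molecules of the two sides at PBE0-D3(BJ)/def2-TZVP//B3LYP-D3(BJ)/def2-SVP in the gas phase that comes to -55.2 kcal/mol and a reaction energy in electronic energy between the separate, relaxed molecules of the two sides at M06-2X/def2-TZVP//B3LYP-D3(BJ)/def2-SVP in the gas phase that comes to -58.2 kcal/mol. The remaining pair consists of a reaction energy in electronic energy between the separate, relaxed molecules of the two sides at ωB97X-D/def2-SVP//B3LYP-D3(BJ)/def2-SVP in the gas phase that comes to -59.3 kcal/mol and a reaction energy in electronic energy between the separate, relaxed molecules of the two sides at ωB97X-D/6-311+G(d,p)//B3LYP-D3(BJ)/def2-SVP in the gas phase that comes to -57.1 kcal/mol.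

Back to the saddle point, and to the distance from our starting number, level by level. For the basis set change, set against B3LYP-D3(BJ)/def2-SVP, B3LYP-D3(BJ)/def2-TZVP//B3LYP-D3(BJ)/def2-SVP raises the barrier, counted from the separated molecules, by 2.3 kcal/mol, both in electronic energy in the gas phase. On to the next functional: set against B3LYP-D3(BJ)/def2-SVP, PBE0-D3(BJ)/def2-TZVP//B3LYP-D3(BJ)/def2-SVP raises the barrier, counted from the separated molecules, by 6.2 kcal/mol, both in electronic energy in the gas phase. Then, set against B3LYP-D3(BJ)/def2-SVP, M06-2X/def2-TZVP//B3LYP-D3(BJ)/def2-SVP raises the barrier, counted from the separated molecules, by 16.2 kcal/mol, both in electronic energy in the gas phase. For the first of the remaining pair, set against B3LYP-D3(BJ)/def2-SVP, ωB97X-D/def2-SVP//B3LYP-D3(BJ)/def2-SVP raises the barrier, counted from the separated molecules, by 9.9 kcal/mol, both in electronic energy in the gas phase. And for its partner, set against B3LYP-D3(BJ)/def2-SVP, ωB97X-D/6-311+G(d,p)//B3LYP-D3(BJ)/def2-SVP raises the barrier, counted from the separated molecules, by 8.5 kcal/mol, both in electronic energy in the gas phase. Outside that comparison, ωB97M-V/def2-TZVP, which benchmarks usually find more accurate, gives this step a barrier of 16.0 kcal/mol on the same geometries. ωB97M-V/def2-TZVP also gives this step a reaction energy of -54.8 kcal/mol, though there it is not clearly the better level.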